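Which groups sit on the reacting atoms of `[CH2:1]=[O+:9][O-:3].CC(=O)[C:6](C)=[CH2:7]>>CC(=O)[C@@:6]1(C)[O:3][O:9][CH2:1][CH2:7]1`?

As drawn, from left to right, this step is a 1,3-dipolar cycloaddition of a carbonyl oxide to an alkene.

What does the left side hold? The carbonyl oxide `[CH2:1]=[O+:9][O-:3]` has a methylene carbon, C1, double-bonded to O9. O9 carries the positive charge and is bonded to O3, which carries the negative charge. The alkene `[CH2:7]=[C:6](C)C(C)=O` has a methylene end, C7, double-bonded to C6, and C6 bears a methyl group and an acetyl group.

What stands on the right? One molecule, `CC(=O)[C@:6]1(C)[CH2:7][CH2:1][O:9][O:3]1`, with a ring of five atoms: three carbons and two oxygens, O3 and O9, as neighbours. Neither oxygen carries a charge as drawn.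

Which bonds differ between the two sides? Two bonds are new, C1-C7 and O3-C6. C1-O9 drops to a single bond, and C7-C6 drops to a single bond. None of the left side's bonds is gone.

Both levels are run on one set of geometries, from B3LYP-D3(BJ)/def2-SVP; the comparison is of electronic energies in the gas phase; a reaction energy is the difference between the separate, relaxed molecules of the two sides.

For this step the calculation gives a reaction energy of -68.7 kcal/mol at B3LYP-D3(BJ)/def2-SVP and of -61.2 kcal/mol at B3LYP-D3(BJ)/def2-TZVP: a shift of +7.5 kcal/mol.

Within the class, over 241 counted steps, shifts run from +6.5 kcal/mol to +8.1 kcal/mol in eight cases of ten, with a median of +7.1 kcal/mol; among those counted, this step lies inside that span.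

For a further step in this class, the estimate of the reaction energy at B3LYP-D3(BJ)/def2-TZVP is the value at B3LYP-D3(BJ)/def2-SVP plus 7.1 kcal/mol, usually to within 1.0 kcal/mol, that span's farthest reach from its median; the margin tells how well the one level can stand in for the other in this class, not how accurate either is.

On this step: -68.7 kcal/mol plus 7.1 kcal/mol gives -61.6 kcal/mol; the calculation at B3LYP-D3(BJ)/def2-TZVP has -61.2 kcal/mol; 0.4 kcal/mol apart, inside the margin.

How often such an estimate holds was counted on some computed cases of the class; for further cases it may hold less often.

B3LYP-D3(BJ)/def2-TZVP puts this step's reaction energy too high: on the same geometries ωB97M-V/def2-TZVP gives -72.7 kcal/mol.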